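`Br[c:6]1[n:8][n:3][cH:7][n:2][n:11]1.CO[C:9]#[CH:4]>>CO[C:9]1=[CH:4][C@@H:7]2[N:3]=[N:8][C@@:6]1(Br)[N:11]=[N:2]2`

`CC[c:6]1[n:8][n:3][cH:7][n:2][n:11]1.CO[C:9]#[CH:4]>>CC[C@:6]12[N:8]=[N:3][C@H:7]([N:2]=[N:11]1)[CH:4]=[C:9]2OC`

Each of the two reactions drawn here, read from left to right, is a Diels-Alder reaction of an azine with an alkyne.

The single change between the two structures is the group on C6: a bromine atom in the bromo member, an ethyl group in the ethyl member. C6 is itself a reacting atom and gains a bond in the reaction. Everything else is shared by the two members. The azine is a tetrazine, a six-membered ring of four nitrogens and two carbons: C6, N8, N3, C7, N2, N11 in ring order, with C6 and C7 opposite each other and a hydrogen on C7. The alkyne is methoxyethyne: C9 carries the methoxy group and C4 carries a hydrogen. In both members two bonds form, C6-C9 and C7-C4, and no bond breaks outright. In the ring, C6-N8, N3-C7, N2-C7 and C6-N11 each drop to a single bond, while N8-N3 and N11-N2 each rise to a double bond. C9-C4 goes from a triple bond to a double bond. The products are bicyclic adducts with C6 and C7 as bridgeheads, linked by three two-atom bridges: N8-N3, N11-N2 and C9-C4, each a double bond. All four ring nitrogens stay in the product. The methoxy group stays on C9, and the bromine or ethyl group stays on the bridgehead C6.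

Every barrier below is an electronic energy at B3LYP-D3(BJ)/def2-SVP; one set of geometries, from the gas phase, serves both media; a gap is called only where it is larger than 1.0 kcal/mol; a barrier means, for both members, the height above the separated molecules.

In the gas phase the barrier is 9.7 kcal/mol for the bromo member and 12.9 kcal/mol for the ethyl member; the gap is 3.2 kcal/mol, and the lower barrier is the bromo member's.

The bromo member's barrier stands at 9.0 kcal/mol and the ethyl member's at 13.3 kcal/mol in a conductor-like polarizable continuum model of acetonitrile: the bromo member has the lower barrier, by 4.3 kcal/mol.

The barriers move by -0.7 kcal/mol for the bromo member and by +0.4 kcal/mol for the ethyl member between the gas phase and the conductor-like model of acetonitrile: the gap (the ethyl member's barrier less the bromo member's) goes from +3.2 kcal/mol to +4.3 kcal/mol and so moves by 1.1 kcal/mol.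

Over 50 counted pairs, made of 50 reactions of this class, a barrier's move has a median size of 0.4 kcal/mol, a gap's move one of 0.6 kcal/mol, and eight of ten gaps move by no more than 1.1 kcal/mol; the order that is called in the gas phase, in 22 pairs, stands in the conductor-like model of acetonitrile in 14, is turned round in 1 and is too close to call in 7; this pair is among those counted.

For a further pair of this class, the estimate of the gap in the conductor-like model of acetonitrile is the gap in the gas phase, to within 1.1 kcal/mol in eight cases of ten; a barrier by itself moves by 0.4 kcal/mol in the median, no further than a gap (0.6 kcal/mol); these numbers leave aside how near the continuum model comes to the truth.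

Worked on this pair: a move of 1.1 kcal/mol, within the allowance of 1.1 kcal/mol; the order of the two holds, with the bromo member the lower in the gas phase as in the conductor-like model of acetonitrile.

How often such an estimate holds was counted on some computed cases of the class; for further cases it may hold less often.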